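`[Rh+2:4]<-1<-2<-3<-4([O:5]C(=[O:2])C(C)(C)C)(<-[n:3]5n(/c(=N\[H])ccc5-c5[cH:6]scc5)CCCC(=O)O)<-[cH]5[cH-]1[cH]4[cH]3[cH]25`

Let us begin with what both sides of the step keep on the board: the cyclopentadienyl ring on Rh4, N3 on Rh4, O5 on Rh4, the tert-butyl group on the carboxyl carbon, and the acid chain on the ring nitrogen beside N3. `[Rh+2:4]<-1<-2<-3<-4([O:5]C(=[O:2])C(C)(C)C)(<-[n:3]5n(/c(=N\[H])ccc5-c5[cH:6]scc5)CCCC(=O)O)<-[cH]5[cH-]1[cH]4[cH]3[cH]25>>[Rh+2:4]<-1<-2<-3<-4<-5([c:6]6c(-c7[n:3]5n(CCCC(O)=O)/c(=N\[H])cc7)ccs6)(<-[cH]5[cH]4[cH]3[cH-]2[cH]51)<-[O:5]=C(C(C)(C)C)[OH:2]` An arrow in the drawing shows a ligand atom that lends electrons to the metal, and arrows from neighbouring carbons stand together for one side-on hold. OrbMol v2 (a neural network potential) yielded both energies and geometries. We now take stock of the metal's surroundings. The ligands on Rh4 at the start include cyclopentadienyl and pivalate. N3 belongs to the ring that carries the imine, and the carbon beside N3 carries the thiophene, whose C6 bears H6 and sits next to sulfur. The carboxyl carbon carries O5 on Rh4 and O2 at the free end. The drawing leaves it out, but at the start C6 is in contact with Rh4. In the drawing Rh4-C6 and H6-O2 form while C6-H6 breaks. The drawing shows a metalation of an aromatic carbon by rhodium, with the proton passed to a bound carboxylate. On the far side we find the former H6 on O2, the acid on Rh4 through O5, and a new chelate ring running through Rh4, C6 and N3. This is one step of the cycle, from a complex taken as formed. Opening the carboxylate chelate comes before this step and is not in the barrier.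

The forecaster had a note on the starting form, the drawing and the kind of step, and no number. It read a cationic cyclopentadienyl rhodium centre with no methyl groups on the ring, fairly electrophilic and holding C6 firmly, while the chelating N3 placed the thiophene's alpha carbon next to the metal. Because C6 already touched Rh4, it judged that much of the cost of bringing in the substrate and opening a site had been paid, and it saw a pre-activated start with O2 swinging toward H6. What remained, it reasoned, was mainly stretching C6-H6 while O2 pulled the proton away, and an acidic hydrogen beside sulfur on an electron-rich ring, facing a good internal base, pointed to a low barrier, with chelate ring strain perhaps adding a little. For the end it weighed a strong metal-aryl bond against the lost ionic bond of the carboxylate, and it settled on mild exothermicity. It pictured a fairly central saddle point, with the proton shared and the carbon-metal bond nearly formed.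

Now the calculation takes over. OrbMol v2 imitates ωB97M-V/def2-TZVPD; a small network trained at this level on similar steps corrected its electronic energies. The whole holds a single positive charge, with no counterion. Electronic energies include no zero-point energy, while a hydrogen moves in this step. Barriers start from the starting form, in gas-phase electronic energy. The profile opens with a climb of 3.6 kcal/mol to the saddle point. The barrier is that of a single starting conformer. For the barrier the guess was 9.0 kcal/mol, 5.4 kcal/mol too high. The step ends 11.0 kcal/mol below its start, and the far side presents a barrier that comes to 14.6 kcal/mol for the way back. On end minus start the forecaster named -4.0 kcal/mol, which is 7.0 kcal/mol too high.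

Next we check the atoms that stay on the metal. Rh4-N3 runs from 2.12 Å through 2.16 Å at the transition state to 2.17 Å. At the saddle point Rh4-O5 stands at 2.07 Å; it is 2.03 Å at the start and 2.14 Å at the end. At the transition state the angle N3-Rh4-C6 is 77°, at the end 77°, and the angle O5-Rh4-C6 measures 96° in the transition structure. Then we follow the atoms that trade partners. Rh4-C6 reads 2.17 Å in the transition structure, against 2.45 Å at the start and 2.01 Å at the end. The forecast of 2.17 Å for Rh4-C6 at the transition state met the computed value. Where does H6 stand at the top of the climb? C6-H6 is 1.08 Å at the start and 1.26 Å at the transition state, and at the saddle point H6-O2 is 1.36 Å, at the end 0.98 Å. The guess of 1.36 Å for C6-H6 in the transition state proved 0.10 Å too long.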